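What do the drawn structures show around the reacting atoms? In the reactant `C=[C:7]=[CH:1]/[CH:5]=[N+:8](/[O-:2])[CH3:9]`, the methyl carbon C9 sits on N8, which carries a formal positive charge and is bonded to O2, which carries the formal negative charge. N8 is doubly bonded to C5, C5 is singly bonded to C1, and C1 is doubly bonded to C7. C7 is the middle carbon of the cumulated pair of double bonds, with a terminal methylene group on its other side.

Which bonds must change? In the product `C=[C:7](/[CH:1]=[CH:5]\[N:8]=[O:2])[CH3:9]`, the methyl group stands on C7. C9-C7 forms and C9-N8 breaks. As drawn, N8-O2 rises to a double bond, C5-N8 and C7-C1 each drop to a single bond and C5-C1 rises to a double bond. The atoms C9, N8, C5, C1 and C7 make up a ring of five at the transition state.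

What would one expect from the structures alone? The forecaster reasoned that a methyl carbon has no lone pair and no pi system to support bonding to two partners at once, so that such a shift should be costly. The forecaster thought that electron density pushed from the oxygen end of the dipole toward C7 would ease the transfer. The forecaster argued that the product would gain by exchanging a charge-separated group and a cumulene for a neutral, conjugated chain. Both partial bonds to C9 were expected to be long, with the forming one expected to be the longer. The forecaster judged that nitrogen would release the methyl group while the new carbon-carbon bond was still weak, so that the cleavage should be further along than the formation.

How long are the two partial bonds? The calculation gives C9-C7 at 2.18 Å and C9-N8 at 2.14 Å at the transition state. On the forming bond: the forecast of 2.25 Å for C9-C7 came out 0.07 Å too long, which counts as a hit. On the breaking bond: the forecast of 2.05 Å for C9-N8 came out 0.09 Å too short, which counts as a hit.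

How far has each bond changed? A word on the measure comes here: the bond orders are of Wiberg's kind, in the IAO basis and the charges are IAO charges, at B3LYP-D3(BJ)/def2-SVP on the data set's geometries. The calculation gives a C9-C7 bond order of 0.40 at the transition state and a C9-N8 bond order of 0.38. In shares of the change between the two sides, C9-C7 has made 39% of its change in bond order, and C9-N8 has made 61% of its change in bond order. On the two changing bonds: the blind forecast that C9-N8 would be further along than C9-C7 at the transition state holds: at the transition state, C9-C7 is less advanced than C9-N8.

What of the chain between N8 and C7? The calculation gives an N8-O2 bond order of 1.56 at the transition state, a C7-C1 bond order of 1.51 and a C5-C1 bond order of 1.28.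

Which side does the saddle point look like? On average, the two forming and breaking bonds have made 50% of their change in bond order on average, and the saddle point is central.

How are the energies counted? The convention is this: barriers are counted from the reactant as the data set optimised it on its own; unless something else is named they are given in electronic energy, in the gas phase, at B3LYP-D3/TZVP. The RGD1 data set gives the energies, at B3LYP-D3/TZVP; ours, on the set's geometries, are the bond orders and charges, at B3LYP-D3(BJ)/def2-SVP; the set assigned the saddle point to this reaction with a trained classifier, and it reports no path followed from it at a DFT level.

How high is the barrier? The calculation gives a 62.1 kcal/mol barrier in electronic energy at B3LYP-D3/TZVP in the gas phase (above the reactant as the data set optimised it on its own). On the barrier: the blind forecast of 33.0 kcal/mol for the barrier in electronic energy at B3LYP-D3/TZVP in the gas phase (above the reactant as the data set optimised it on its own) came out 29.1 kcal/mol too low.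

How do the two sides compare? The calculation gives a reaction energy of -8.0 kcal/mol in electronic energy at B3LYP-D3/TZVP in the gas phase (between the molecules of the two sides, each as the data set optimised it on its own). For the way back it gives a 70.0 kcal/mol reverse barrier in electronic energy at B3LYP-D3/TZVP in the gas phase (above the product as the data set optimised it on its own).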